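`C/[N:9]=[C:8](\C(F)(F)F)[O:5][c:6]1ccc(-c2ccco2)cc1>>C[N:9]([C:8](C(F)(F)F)=[O:5])[c:6]1ccc(-c2ccco2)cc1`

`C/[N:9]=[C:8](\C(F)(F)F)[O:5][c:6]1ccc([N+](=O)[O-])cc1>>C[N:9]([C:8](C(F)(F)F)=[O:5])[c:6]1ccc([N+](=O)[O-])cc1`

The two reactions drawn here belong to one class: read from left to right, each is a Chapman rearrangement.

The 2-furyl member and the nitro member share one reacting core. Each reactant is an aryl imidate: C8 carries a trifluoromethyl group, is double-bonded to N9, which bears a methyl group, and is single-bonded to O5, and O5 is bonded to C6 of a benzene ring. In both members the new bond C6-N9 forms and the bond C6-O5 breaks. In the same step, O5-C8 rises to a double bond and C8-N9 drops to a single bond. The methyl group stays on N9 and the trifluoromethyl group stays on C8.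

The one group that is changed is the substituent on the benzene ring. It sits on the ring carbon para to C6, which places it further off: it stands neither on an atom that gains or loses a bond nor next to one. In the 2-furyl member this substituent is a five-membered furan ring, joined through the carbon next to its ring oxygen. In the nitro member it is a nitro group, joined through its nitrogen.

Each product is a tertiary amide. N9 bears the methyl group, the substituted aryl ring and C8, and C8 holds the trifluoromethyl group and O5 as its carbonyl oxygen.

Electronic energy and the gas phase apply to every barrier here; a gap is called only where it is larger than 1.0 kcal/mol; each structure is the one optimised at B3LYP-D3(BJ)/def2-SVP, whatever the level of its energy; the zero of both barriers is the reactant at its lowest located minimum.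

At M06-2X/def2-TZVP one finds a barrier of 47.6 kcal/mol for the 2-furyl member and of 43.2 kcal/mol for the nitro member: the two lie 4.4 kcal/mol apart, and the nitro member has the lower barrier.

The barriers at ωB97M-V/def2-TZVP are 43.6 kcal/mol for the 2-furyl member and 39.7 kcal/mol for the nitro member; between the two lies a gap of 3.9 kcal/mol, the nitro member being the lower.

From M06-2X/def2-TZVP to ωB97M-V/def2-TZVP the 2-furyl member's barrier moves by -4.0 kcal/mol and the nitro member's by -3.5 kcal/mol; taken as the nitro member's barrier less the 2-furyl member's, the gap is -4.4 kcal/mol at M06-2X/def2-TZVP and -3.9 kcal/mol at ωB97M-V/def2-TZVP, a move of 0.5 kcal/mol.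

Across 178 counted pairs of 132 reactions in this class, 3.0 kcal/mol is the median size of a barrier's move and 0.3 kcal/mol that of a gap's; eight of ten gaps move by 0.5 kcal/mol or less; where the gap is called at M06-2X/def2-TZVP, in 97 pairs, the order holds at ωB97M-V/def2-TZVP in 88, turns in none and is too close to call in 9; this pair is among those counted.

If a further pair of this class is in question, the gap at ωB97M-V/def2-TZVP is usually found within 0.5 kcal/mol of the gap at M06-2X/def2-TZVP; the barriers themselves move at least twice as far: 3.0 kcal/mol in the median against 0.3 kcal/mol; these numbers are on the change of level alone, not on how true either level is.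

The gap of this pair moves by 0.5 kcal/mol, which lies within the 0.5 kcal/mol that covers eight cases of ten; the pair's order holds: the nitro member has the lower barrier at M06-2X/def2-TZVP and at ωB97M-V/def2-TZVP.

How often such an estimate holds was counted on some computed cases of the class; for further cases it may hold less often.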